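On seeing the structures, the forecaster thought of a ring opening joined to a shift of a nitrogen from one carbon to its neighbour. What has to be known before that thought can be weighed? What the drawings themselves say. The reactant is `[H]/N=[C:1]1\[N:6](C)[C@:5]1(C)[N:2](C)N`. C1, N6 and C5 make up a ring of three atoms, and N2 is bonded to C5. The product is `[H]/N=[C:1](\[C:5](C)=[N:6]\C)[N:2](C)N`, a single molecule with no ring. Between the two drawings C1-N6 breaks, N2-C5 breaks, N2-C1 forms, and C5-N6 rises to a double bond. The reacting atoms C1, N2, C5 and N6 form a ring of four at the transition state.

How would these changes hang on one another? The forecaster reasoned that the three changes would be coupled in one transition state, with N2 bridging C1 and C5. It reasoned that the opening of the small ring and the new unit at C1 should give the step much driving force. The forecaster judged that the stretch of a ring bond and the shift of a heavy atom would nevertheless cost energy, so it expected a barrier that was neither small nor prohibitive. The forecaster pictured C1-N6 as stretched but not gone at the transition state, and it expected N2-C1 to be still long there. It thought that breaking and making would be equally advanced, so that the transition state should be central.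

What does the geometry of the saddle point show? The calculation gives 1.62 Å for N2-C5 and 2.54 Å for C1-N6 and 1.51 Å for N2-C1 at the transition state. Of the two breaking bonds, C1-N6 at the transition state, 2.54 Å, is longer than N2-C5, 1.62 Å.

Lengths alone do not say how much bonding is left, and a second kind of quantity is needed; by bond order is meant the Wiberg bond order in the IAO basis, by charge the IAO charge, at B3LYP-D3(BJ)/def2-SVP on the data set's geometries. For the ring bond the calculation gives a bond order of 0.20 for C1-N6 at the transition state, and for the new bond a bond order of 0.84 for N2-C1. The bond that N2 gives up shows a bond order of 0.69 for N2-C5, and beside it stands a bond order of 1.50 for C5-N6. How far has each bond come in its own change? C1-N6 stands at 83% of its change in bond order, and N2-C1 stands at 80% of its change in bond order. For the third bond, N2-C5 stands at 29% of its change in bond order. On the two breaking bonds: C1-N6 is further along than N2-C5 at the transition state. As a mean, on average the three forming and breaking bonds stand at 64% of their change in bond order at the transition state.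

Where does the charge sit in this picture? The calculation puts a charge of -0.44 e on N6 and a charge of 0.24 e on C5.

How high is the saddle point? A convention has to be fixed before that question: unless something else is named, an energy here is an electronic energy at B3LYP-D3/TZVP in the gas phase, and a barrier is counted from the reactant as the data set optimised it on its own. The RGD1 data set reports no path followed from this saddle point at a DFT level; it assigned the saddle point to this reaction with a trained classifier; the energies, at B3LYP-D3/TZVP, are the set's own, and the bond orders and charges are ours, at B3LYP-D3(BJ)/def2-SVP on the set's geometries. The data set lists this step in the opposite direction: the side told here as the reactant is the one that it lists as the product, and the barrier told here is counted from the data set's own energies of the saddle point and of that side. For the climb the calculation gives a 40.8 kcal/mol barrier in electronic energy at B3LYP-D3/TZVP in the gas phase (above the reactant as the data set optimised it on its own). For the two sides it gives a reaction energy in electronic energy at B3LYP-D3/TZVP in the gas phase (between the molecules of the two sides, each as the data set optimised it on its own) that comes to -31.9 kcal/mol. The back reaction faces a reverse barrier of 72.7 kcal/mol in electronic energy at B3LYP-D3/TZVP in the gas phase (above the product as the data set optimised it on its own).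

Now the verdicts, item by item. On the ring bond: the blind forecast of 2.10 Å for C1-N6 at the transition state was 0.44 Å too short. On the new bond: the forecast of 1.98 Å for N2-C1 was 0.47 Å too long. On the place of the transition state: the blind forecast that the transition state would be central does not hold: the saddle point is late. On the barrier: the blind forecast of 31.0 kcal/mol for the barrier in electronic energy at B3LYP-D3/TZVP in the gas phase (above the reactant as the data set optimised it on its own) was 9.8 kcal/mol too low.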